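`c1coc([C:8]([O:5][CH2:3][CH:7]=[CH2:1])=[S:9])c1>>c1coc([C:8](=[O:5])[S:9][CH2:1][CH:7]=[CH2:3])c1`

`CC(C)[C:8]([O:5][CH2:3][CH:7]=[CH2:1])=[S:9]>>CC(C)[C:8](=[O:5])[S:9][CH2:1][CH:7]=[CH2:3]`

The two reactions drawn here belong to one class: read from left to right, each is a [3,3] rearrangement of an O-allylic thiono compound to the S-allylic thiolo compound, drawn as one step.

In the 2-furyl member and the isopropyl member alike, the working part of the molecule is unchanged: C8 carries a double bond to the sulfur S9 and a single bond to the oxygen O5, and O5 carries an allyl chain that runs from the methylene C3 through C7 to the terminal methylene C1. In both reactions, the new bond S9-C1 forms and the bond O5-C3 breaks. In the same step, C8-O5 rises to a double bond, S9-C8 drops to a single bond, C3-C7 rises to a double bond and C7-C1 drops to a single bond. Each product is a thioester with the allyl chain on sulfur, attached through C1, and C3 is now the terminal methylene. The one group changed is the group on C8. In the 2-furyl member it is a furan ring, joined through the ring carbon next to the ring oxygen. In the isopropyl member it is a carbon bearing two methyl groups. Either group sits directly on C8, a reacting atom that keeps its three neighbours and stands next to O5 and S9.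

The energies at both levels rest on the geometries optimised at B3LYP-D3(BJ)/def2-SVP; all barriers here are electronic energies in the gas phase; for either member a barrier is the height above the reactant at its lowest located minimum; two barriers that lie 1.0 kcal/mol or less apart count as too close to call.

At B3LYP-D3(BJ)/def2-SVP the calculation gives 28.9 kcal/mol for the 2-furyl member and 27.6 kcal/mol for the isopropyl member; the gap is 1.3 kcal/mol, and the lower barrier is the isopropyl member's.

At B3LYP-D3(BJ)/def2-TZVP the barrier is 26.9 kcal/mol for the 2-furyl member and 26.2 kcal/mol for the isopropyl member; with 0.7 kcal/mol between the two, the barriers are too close to call.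

The barriers move by -2.0 kcal/mol for the 2-furyl member and by -1.4 kcal/mol for the isopropyl member between B3LYP-D3(BJ)/def2-SVP and B3LYP-D3(BJ)/def2-TZVP; the gap, the isopropyl member's barrier less the 2-furyl member's, goes from -1.3 kcal/mol to -0.7 kcal/mol: a move of 0.6 kcal/mol.

With 143 pairs of 121 reactions of this class counted, a single barrier moves by a median of 1.4 kcal/mol, the gap of a pair by a median of 0.3 kcal/mol, signs left aside; eight of ten gaps stay within 0.8 kcal/mol; counted over the 79 pairs whose gap is called at B3LYP-D3(BJ)/def2-SVP: the same order at B3LYP-D3(BJ)/def2-TZVP in 63, the other order in none, too close to call in 16; this pair is among those counted.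

Turning to a further pair of the class, the gap at B3LYP-D3(BJ)/def2-TZVP is usually found within 0.8 kcal/mol of the gap at B3LYP-D3(BJ)/def2-SVP; against a gap's 0.3 kcal/mol, a barrier's own median move is 1.4 kcal/mol: twice as much or more; the 0.8 kcal/mol comes from the spread of the gaps' moves and says nothing of the error of either level.

This pair's own move of the gap, 0.6 kcal/mol, lies within the 0.8 kcal/mol that covers eight cases of ten; the order of the two is called at B3LYP-D3(BJ)/def2-SVP and too close to call at B3LYP-D3(BJ)/def2-TZVP.

How often such an estimate holds was counted on some computed cases of the class; for further cases it may hold less often.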